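`C[C@H:4](F)[CH2:6][O:8][CH:5]=[O:9]`

What changes in this step when the fluoro group on C4 is swapped for a 4-nitrophenyl group?

Let us begin with the drawing, since much can be read from it. Here is the fluoro member: `C[C@H:4](F)[CH2:6][O:8][CH:5]=[O:9]>>C[C:4](F)=[CH2:6].[O:8]=[CH:5][OH:9]`. C4 bears a methyl group, the fluoro group and H4, and it is bonded to C6. C6 is a methylene carbon bonded to O8. O8 belongs to a formate group, whose carbon C5 carries the carbonyl oxygen O9. Three bonds are marked on the drawing: H4-O9 forms, H4-C4 breaks and C6-O8 breaks. Meanwhile C4-C6 and C5-O8 each rise to a double bond, and C5-O9 drops to a single bond. The products are `[CH2:6]=[C:4](C)F` and `[O:8]=[CH:5][OH:9]`. The reacting atoms H4, C4, C6, O8, C5 and O9 form a ring of six atoms at the transition state.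

The other member is the same reaction with one group exchanged: `C[C@@H:4](c1ccc([N+](=O)[O-])cc1)[CH2:6][O:8][CH:5]=[O:9]>>C[C:4](c1ccc([N+](=O)[O-])cc1)=[CH2:6].[O:8]=[CH:5][OH:9]`. The varied group sits directly on C4, an atom whose bond to H4 breaks, and it stands next to C6.

Someone working blind from these structures would reason as follows. The forecaster reasoned that the 4-nitrophenyl group would make H4 more acidic and would spread negative character at C4 into the ring and the nitro group. It also expected the ring to conjugate with the forming double bond. The forecaster thought fluorine would acidify H4 somewhat but offer no such conjugation, and that its inductive pull would destabilise the positive charge building on C6. From this the forecaster expected the 4-nitrophenyl member to have the lower barrier, and it guessed how wide the gap would be.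

Unless something else is named, barriers are counted from the reactant at its lowest located minimum and given in electronic energy, in the gas phase, at ωB97M-V/def2-TZVP//B3LYP-D3(BJ)/def2-SVP. As to the order of the two members, the blind forecast that the 4-nitrophenyl member would have the lower barrier holds: the barrier in electronic energy above the reactant at its lowest located minimum at ωB97M-V/def2-TZVP//B3LYP-D3(BJ)/def2-SVP in the gas phase for the fluoro member, 58.8 kcal/mol, is higher than that for the 4-nitrophenyl member, 51.0 kcal/mol. In the calculation, the barrier in electronic energy above the reactant at its lowest located minimum at ωB97M-V/def2-TZVP//B3LYP-D3(BJ)/def2-SVP in the gas phase of the fluoro member lies 7.8 kcal/mol above that of the 4-nitrophenyl member. The blind forecast of 3.0 kcal/mol for the gap by which the 4-nitrophenyl member would lie below the other, both barriers taken in electronic energy above the reactant at its lowest located minimum at ωB97M-V/def2-TZVP//B3LYP-D3(BJ)/def2-SVP in the gas phase, came out 4.8 kcal/mol too small.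

Now to the transition states themselves. The bond orders are of Wiberg's kind, in the IAO basis, at B3LYP-D3(BJ)/def2-SVP. The transition state is central in both members. The two members are about the same in the mean share of their change in bond order that the three forming and breaking bonds have made and the synchronicity, all at the transition state.

The distances are where the two members part. Start with the bond at the changed atom, H4-C4. H4-C4 at the transition state of the 4-nitrophenyl member, 1.36 Å, is longer than that bond at the transition state of the fluoro member, 1.31 Å. Then look at the same hydrogen from the other side, where O9 receives it. H4-O9 at the transition state of the 4-nitrophenyl member, 1.26 Å, is shorter than that bond at the transition state of the fluoro member, 1.31 Å. Then comes the bond at the neighbouring atom, C6-O8. C6-O8 at the transition state of the 4-nitrophenyl member, 1.90 Å, is shorter than that bond at the transition state of the fluoro member, 2.02 Å. Inside one member, at the transition state of the 4-nitrophenyl member, H4-O9 and C6-O8 are about equally far along.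

As for where the step ends, the reaction energy in electronic energy between the separate, relaxed molecules of the two sides at ωB97M-V/def2-TZVP//B3LYP-D3(BJ)/def2-SVP in the gas phase for the 4-nitrophenyl member, 14.8 kcal/mol, and that for the fluoro member, 14.3 kcal/mol, are about the same.

Which distance at the transition state goes along with the barrier in this pair?

In this pair the lower barrier in electronic energy above the reactant at its lowest located minimum at ωB97M-V/def2-TZVP//B3LYP-D3(BJ)/def2-SVP in the gas phase goes with the shorter C6-O8 distance at the transition state.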